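Student: How would I work out what this small bicyclic ether does on heating, and what it costs?

Here is the problem as it is set. Given the step `C[C@@:4]12CC[C@@H:6]([O:7]1)[CH2:2]2>>C[C:4](CC[CH:6]=[CH2:2])=[O:7]`, find the barrier and the reaction energy. The convention for the answer is this.

The saddle point and the energies at B97-D3/def2-mSVP are those of the data set of Grambow, Pattanaik and Green: electronic energies in the gas phase, each side as the set optimised it. The set checked that the motion of the imaginary mode fits the bonds that change and reports no path followed down from the saddle point. Bond orders (Wiberg, IAO basis) and IAO charges are ours, at B3LYP-D3(BJ)/def2-SVP on the set's geometries, as is any energy named at that level.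

Begin with the drawn structures. In the reactant C4, C2, C6 and O7 make a ring of four atoms, and a chain of two methylene groups ties C4 to C6 as well. C4 also carries a methyl group. In the product that ring is gone. C4-C2 breaks and C6-O7 breaks. C4-O7 rises to a double bond, the ketone, and C2-C6 rises to a double bond, the terminal alkene. The two-carbon chain remains, so the product is one open molecule. The reacting atoms at the saddle point are the four ring atoms.

How high is the barrier? The forecaster reasoned that two sigma bonds are cut with little new bonding to pay for them, so that the barrier should be high. It thought that relief of the tight bicyclic frame would take something off that cost.

The calculation gives a barrier of 46.1 kcal/mol above the reactant. On the barrier: the blind forecast of 52.0 kcal/mol for the barrier was 5.9 kcal/mol too high.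

How stretched are the two breaking bonds? The forecaster expected an uneven cleavage. It reasoned that the carbon-carbon bond is the weaker and more polarizable one, so that it should be stretched more than the carbon-oxygen bond.

The calculation gives C4-C2 measuring 1.55 Å in the reactant and C6-O7 measuring 1.47 Å. The saddle point shows lengths of 2.02 Å for C4-C2 and 2.06 Å for C6-O7 at the transition state. On the carbon-carbon bond: the forecast of 2.20 Å for C4-C2 was 0.18 Å too long. On the carbon-oxygen bond: the forecast of 1.85 Å for C6-O7 was 0.21 Å too short. In bond orders, C4-C2 stands at 55% of its change in bond order, and C6-O7 stands at 61% of its change in bond order.

What remains is the energy of the product side. The calculation gives a reaction energy that comes to -18.0 kcal/mol. For the way back it gives a reverse barrier of 64.1 kcal/mol above the product.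

In short: a barrier of 46.1 kcal/mol above the reactant at B97-D3/def2-mSVP; a reaction energy of -18.0 kcal/mol at B97-D3/def2-mSVP.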